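Look at the two reactants with me, `[CH2:1]=[CH:9][C@H:4]([O:2][C:3](=[CH2:7])C)c1ccco1` and `[CH2:1]=[CH:9][C@@H:4](CO)[O:2][C:3](=[CH2:7])C`. What do you see? In both, O2 links C3 and C4. C3 bears a methyl group and the methylene end C7, and C4 bears the vinyl unit C9-C1. Everything so far is shared by the two molecules. What differs? Only the third group on C4: a 2-furyl ring in one member and a hydroxymethyl group in the other.

Where does that group sit relative to the reaction? Right on a reacting atom. C7-C1 forms and O2-C4 breaks, so C4 loses its bond to oxygen. C3-O2 rises to a double bond, C4-C9 rises to a double bond, and C7-C3 and C9-C1 each drop to a single bond. At the transition state the reacting atoms form a ring of six atoms, a boat in both members.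

What might you guess from the drawings alone? The forecaster reasoned that C4 would carry partial positive charge at the transition state. The 2-furyl ring should conjugate with the developing C4-C9 double bond and donate into C4. The forecaster thought this would stabilize the transition state more than the reactant. The hydroxymethyl group would have no conjugation to offer, and its inductive pull should be mildly withdrawing. The forecaster expected the 2-furyl member to have the lower barrier. The forecaster guessed a size for the gap as well.

Energies are given in electronic energy at ωB97M-V/def2-TZVP//B3LYP-D3(BJ)/def2-SVP in the gas phase, unless something else is named, and a barrier is counted from the reactant at its lowest located minimum. The blind forecast that the 2-furyl member would have the lower barrier holds: the barrier in electronic energy above the reactant at its lowest located minimum at ωB97M-V/def2-TZVP//B3LYP-D3(BJ)/def2-SVP in the gas phase for the 2-furyl member, 30.7 kcal/mol, is lower than that for the hydroxymethyl member, 33.3 kcal/mol. As for the size of the gap, the blind forecast of 3.0 kcal/mol for the gap by which the 2-furyl member would lie below the other, both barriers taken in electronic energy above the reactant at its lowest located minimum at ωB97M-V/def2-TZVP//B3LYP-D3(BJ)/def2-SVP in the gas phase, came out 0.4 kcal/mol too large, which counts as a hit. In the calculation, the barrier in electronic energy above the reactant at its lowest located minimum at ωB97M-V/def2-TZVP//B3LYP-D3(BJ)/def2-SVP in the gas phase of the hydroxymethyl member lies 2.6 kcal/mol above that of the 2-furyl member. Set beside that, the barrier in electronic energy above the reactant at its lowest located minimum at B3LYP-D3(BJ)/def2-SVP in the gas phase for the hydroxymethyl member, 26.0 kcal/mol, is higher than that for the 2-furyl member, 21.7 kcal/mol.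

Now open each transition state. The group sits on C4. The bond to ask about next is O2-C4. The bond orders are of Wiberg's kind, in the IAO basis, at B3LYP-D3(BJ)/def2-SVP. The two members are about the same in the O2-C4 distance and the share of its change in bond order that O2-C4 has made, all at the transition state. The optimised structures have 2.66 Å for C7-C1 and 2.00 Å for O2-C4 at the transition state of the 2-furyl member, and beside them stand 2.49 Å for C7-C1 and 2.00 Å for O2-C4 at the transition state of the hydroxymethyl member. Within each member, O2-C4 is further along than C7-C1 at the transition state of the 2-furyl member, and O2-C4 is further along than C7-C1 at the transition state of the hydroxymethyl member.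

Where does each step end? The reaction energy in electronic energy between the separate, relaxed molecules of the two sides at ωB97M-V/def2-TZVP//B3LYP-D3(BJ)/def2-SVP in the gas phase for the hydroxymethyl member, -17.8 kcal/mol, is higher than that for the 2-furyl member, -25.0 kcal/mol.

Now go to the far end of the ring, the new bond between C7 and C1. How long is it? Here C7-C1 at the transition state of the hydroxymethyl member, 2.49 Å, is shorter than that bond at the transition state of the 2-furyl member, 2.66 Å. And how far has it come? In the calculation, the share of its change in bond order that C7-C1 has made at the transition state of the 2-furyl member, 19%, is smaller than that at the transition state of the hydroxymethyl member, 27%. Does the C7-C1 distance at the transition state go along with the barrier here?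

In this pair the lower barrier in electronic energy above the reactant at its lowest located minimum at ωB97M-V/def2-TZVP//B3LYP-D3(BJ)/def2-SVP in the gas phase goes with the longer C7-C1 distance at the transition state.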